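`CC[C:8](=[O:3])/[C:2](F)=[C:4](/C)[O:5][C:7](C)=O`

Notes for later: one saddle point, three levels.

C8 is a ketone carbon: it carries an ethyl group and the oxygen O3. Next to it sits C2, which bears the fluorine and is double-bonded to C4. C4 carries a methyl group and the oxygen O5, and O5 carries the acetyl group through its carbonyl carbon, C7.

The step as drawn: `CC[C:8](=[O:3])/[C:2](F)=[C:4](/C)[O:5][C:7](C)=O>>CC/[C:8]([O:3][C:7](C)=O)=[C:2](\F)[C:4](C)=[O:5]`.

The step drawn here, read from left to right, is a 1,5-shift of an acyl group between the two oxygens of an enol ester of a 1,3-dicarbonyl compound.

Reading the two sides against each other, O3-C7 forms and O5-C7 breaks. C8-C2 rises to a double bond, and C4-O5 rises to a double bond. O3-C8 drops to a single bond, and C2-C4 drops to a single bond. On the right, O3 holds the acetyl group on C8, and C4 is now the ketone carbon, still with its methyl group.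

The saddle point and the minima on both sides were optimised at B3LYP-D3(BJ)/def2-SVP. Each other level here is a single point on those geometries.

Open questions: how high is the barrier for carrying C7 from O5 to O3, what separates the two sides in energy, and what does each level give for these two quantities?

What follows is electronic energy at B3LYP-D3(BJ)/def2-SVP in the gas phase wherever nothing else is named, with each barrier counted from the reactant at its lowest located minimum.

The calculation gives a 15.8 kcal/mol barrier in electronic energy above the reactant at its lowest located minimum at B3LYP-D3(BJ)/def2-SVP in the gas phase. Between the two sides, it has a reaction energy of 0.5 kcal/mol in electronic energy between the separate, relaxed molecules of the two sides at B3LYP-D3(BJ)/def2-SVP in the gas phase.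

Now the single points, one level after the other.

For the saddle point, the next single point yields an 18.0 kcal/mol barrier in electronic energy above the reactant at its lowest located minimum at ωB97M-V/def2-TZVP//B3LYP-D3(BJ)/def2-SVP in the gas phase. The two sides are separated by a reaction energy of 0.4 kcal/mol in electronic energy between the separate, relaxed molecules of the two sides at ωB97M-V/def2-TZVP//B3LYP-D3(BJ)/def2-SVP in the gas phase. Going from B3LYP-D3(BJ)/def2-SVP to ωB97M-V/def2-TZVP//B3LYP-D3(BJ)/def2-SVP, in electronic energy in the gas phase, raises the barrier, counted from the reactant at its lowest located minimum, by 2.2 kcal/mol.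

One more single point remains, on those geometries again.

Here the saddle point comes out with an 18.5 kcal/mol barrier in electronic energy above the reactant at its lowest located minimum at ωB97X-D/def2-TZVP//B3LYP-D3(BJ)/def2-SVP in the gas phase. For the two sides, the entry is a reaction energy of 0.3 kcal/mol in electronic energy between the separate, relaxed molecules of the two sides at ωB97X-D/def2-TZVP//B3LYP-D3(BJ)/def2-SVP in the gas phase. Going from B3LYP-D3(BJ)/def2-SVP to ωB97X-D/def2-TZVP//B3LYP-D3(BJ)/def2-SVP, in electronic energy in the gas phase, raises the barrier, counted from the reactant at its lowest located minimum, by 2.7 kcal/mol.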